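`CC(=O)/[CH:7]=[N+:2](/C)[O-:8].CC(=O)[C:3]#[CH:4]`

Five atoms make up the ring in which the bonds change: C7, N2 and O8 from one reagent, C3 and C4 from the other. One reagent is `CC(=O)/[CH:7]=[N+:2](/C)[O-:8]`. Its C7 carries one hydrogen and an acetyl group and is double-bonded to N2. N2 carries a methyl group and O8; as drawn, N2 has a positive charge and O8 a negative one. That gives a chain of three atoms with a carbon at one end and an oxygen at the other. The other reagent is `CC(=O)[C:3]#[CH:4]`, a small ketone with a triple bond at the end of the molecule. C3 is the inner carbon of that triple bond and carries the second acetyl group. C4 is the terminal carbon and carries a hydrogen.

The two reagents join at both ends of the chain. C7-C4 forms, linking the carbon with the first acetyl group to the terminal carbon, and O8-C3 forms, linking the oxygen to the carbon with the second acetyl group. C7-N2 drops to a single bond, and C4-C3 drops to a double bond. Every atom of both reagents stays in the product, and the carbonyl groups of the two acetyl groups come through as drawn.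

The product is `CC(=O)[C@H:7]1[N:2](C)[O:8][C:3](C(C)=O)=[CH:4]1`, with a single ring of five atoms. Going round it, the order is C7, N2, O8, C3, C4, and back to C7. The methyl group stays on N2. One acetyl group stays on C7, which now has four single bonds, keeps its hydrogen and is a stereocentre. The other acetyl group stays on C3, at one end of the ring's double bond, and the hydrogen stays on C4, at the other end. C4 stands between the two carbons that bear the acetyl groups. As drawn, the product has no formal charges. As drawn, this reaction is a 1,3-dipolar cycloaddition of a nitrone to an alkyne; a card of that class is counted over 34 such reactions that we have computed ourselves, each with a path that joins its two ends; all of them are computed here along the path that bonds the substituted carbon of the alkyne to the oxygen end of the dipole, and vary in the group on the nitrone's carbon and in the group on the triple bond. Energies are electronic energies at ωB97M-V/def2-TZVP//B3LYP-D3(BJ)/def2-SVP in the gas phase; a barrier counts from the separated molecules. Eight of ten barriers of the card lie between 8.3 kcal/mol and 14.9 kcal/mol; the median is 10.7 kcal/mol. How far such an estimate carries, the members show: left out in turn and given the median of the others, they are missed by 1.8 kcal/mol on the mean; for 65% of them the estimate lies within two kcal/mol. For this reaction the estimate, the median of the other members, is 10.7 kcal/mol. The calculation gives a barrier of 8.1 kcal/mol. Against the card's middle eight tenths this barrier lies under the span's lower end. The estimate missed by 2.6 kcal/mol, too high; that is larger than the card's mean error of 1.8 kcal/mol. At the saddle point, C7-C4 measures 2.05 Å to 2.23 Å in eight of ten of the card's reactions, 2.17 Å by the card's estimate and 2.04 Å in the calculation; O8-C3 measures 2.03 Å to 2.27 Å in eight of ten of the card's reactions, 2.11 Å by the card's estimate and 2.24 Å in the calculation. As judged by how far its bonds have changed, the saddle point is early.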